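`[CH:5]#[N+:9][O-:3].[CH2:1]=[O:6]>>[CH:5]1=[N:9][O:3][CH2:1][O:6]1`

`[CH:5]#[N+:9][O-:3].FC(F)(F)[CH:1]=[O:6]>>FC(F)(F)[C@@H:1]1[O:3][N:9]=[CH:5][O:6]1`

As drawn, from left to right, either reaction is a 1,3-dipolar cycloaddition of a nitrile oxide to a carbonyl group.

One group differs between the two drawings: C1 bears a hydrogen atom in the hydrogen member and a trifluoromethyl group in the trifluoromethyl member. C1 is the carbonyl carbon and gains a bond: the changed group sits directly on a reacting atom. The carbonyl partner is formaldehyde in the hydrogen member and trifluoroacetaldehyde in the trifluoromethyl member. The nitrile oxide of both members has a hydrogen on C5 and a triple bond from C5 to N9; N9 bears a positive formal charge and is joined to O3, which bears a negative one. In both members two bonds form, C5-O6 and O3-C1. C5-N9 drops to a double bond and O6-C1 drops to a single bond; no bond breaks outright. Each product is a neutral five-membered ring of C5, N9, O3, C1 and O6, with a double bond between C5 and N9. The product of the trifluoromethyl member bears its group on C1, the ring carbon between O3 and O6.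

The zero of both barriers is the separated molecules; the level B3LYP-D3(BJ)/def2-SVP and the gas phase apply to every barrier here; no lower barrier is named where the two lie within 1.0 kcal/mol; both kinds of energy rest on the geometries computed at B3LYP-D3(BJ)/def2-SVP, and the harmonic frequencies are computed there too; zero-point-corrected means that the zero-point energy of the harmonic vibrations is added to the electronic energy.

In electronic energy the barrier is 11.7 kcal/mol for the hydrogen member and 8.6 kcal/mol for the trifluoromethyl member; between the two lies a gap of 3.1 kcal/mol, the trifluoromethyl member being the lower.

In the zero-point-corrected energy the calculation gives 14.1 kcal/mol for the hydrogen member and 10.4 kcal/mol for the trifluoromethyl member; between the two lies a gap of 3.7 kcal/mol, the trifluoromethyl member being the lower.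

Between electronic energy and the zero-point-corrected energy the two barriers move by +2.4 kcal/mol (the hydrogen member) and +1.8 kcal/mol (the trifluoromethyl member): the gap (the trifluoromethyl member's barrier less the hydrogen member's) goes from -3.1 kcal/mol to -3.7 kcal/mol and so moves by 0.6 kcal/mol.

With 38 pairs of 39 reactions of this class counted, a barrier's move has a median size of 1.3 kcal/mol, a gap's move one of 0.6 kcal/mol, and eight of ten gaps move by no more than 0.8 kcal/mol; where the gap is called in electronic energy, in 33 pairs, the order holds in the zero-point-corrected energy in 33, turns in none and is too close to call in none; the count takes in this pair too.

Turning to a further pair of the class, carry the gap over from electronic energy to the zero-point-corrected energy unchanged and allow 0.8 kcal/mol, which covers eight cases of ten; the barriers themselves move at least twice as far: 1.3 kcal/mol in the median against 0.6 kcal/mol; how true the harmonic treatment is lies outside these numbers.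

This pair's gap moves by 0.6 kcal/mol, within the allowance of 0.8 kcal/mol; and the order stands: the lower barrier is the trifluoromethyl member's in electronic energy and in the zero-point-corrected energy.

How often such an estimate holds was counted on some computed cases of the class; for further cases it may hold less often.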